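Which bonds change in the step `[C@H]1(CCCCCCCC)[C@H]([C@@H]([C@@H](C[N:5]1C)O)O)O.[Br:6][CH2:3]c1ccc(cc1)F>>CCCCCCCC[C@H]1[C@@H](O)[C@H](O)[C@H](O)C[N@@+:5]1(C)[CH2:3]c1ccc(F)cc1.[Br-:6]`, and how much energy does it demand?

The substrate is built on a six-membered ring that holds one nitrogen. That nitrogen, N5, carries a methyl group and is bonded to two ring carbons: a methylene carbon and a carbon bearing an octyl chain. The next three ring carbons beyond the octyl-bearing carbon each bear a hydroxyl group. In the fluorobenzyl bromide, C3 is a methylene carbon bonded to Br6 and to a benzene ring, and the fluorine stands para to C3 on that ring.

In kind, the step is a halide displacement at carbon by a tertiary amine.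

Two bonds change: N5-C3 forms and C3-Br6 breaks. In the product, N5 has four bonds to carbon and a formal positive charge, and the bromine is present as bromide.

How long are these two bonds at the transition state? The computation returns N5-C3 of length 2.01 Å and C3-Br6 at 2.58 Å at the saddle. Against these stand C3-Br6 measuring 1.96 Å at the reactant end of the path and N5-C3 measuring 1.53 Å at the path's product end.

How far has each bond changed in electronic terms? For this question, the charges and the Wiberg bond orders are those of GFN2-xTB. The optimised structure has an N5-C3 bond order of 0.33 at the saddle and a C3-Br6 bond order of 0.46.

Which of the two reactants supplies electrons to the new bond? In the computed structure, the substrate has given up charge at the transition state, and the fluorobenzyl bromide has taken up charge at the saddle point.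

How high is the step?

A neural network potential named OrbMol v2 produced structures and energies.

Here, gas-phase free energy (Grimme's treatment of low modes, 1 atm and 298 K) is meant, counted from the isolated molecules, unless said otherwise.

For this displacement, the calculation yields a barrier of 37.9 kcal/mol. The barrier rests on one initial conformer. The potential imitates ωB97M-V with def2-TZVPD.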